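The first thing the forecaster thought on seeing these structures was that a ring of six atoms should carry a hydrogen across while the molecule comes apart. Draw them with me and you can follow that thought. The reactant is `C=[C:9](/[CH:5]=[CH:1]\O)[C:2](C)(C)[CH3:3]`. Start at C2, a quaternary carbon with three methyl groups. One of those methyl carbons is C3, and it carries the hydrogen H3 that is going to travel. C2 is bonded to C9, which bears a terminal methylene and is joined to C5. C5 and C1 share a double bond, and C1 holds the hydroxyl group.

What has to happen? H3 leaves C3 and lands on C1, so C1-H3 forms, while C3-H3 breaks and C2-C9 breaks. Three more bonds respond: C2-C3 rises to a double bond, C9-C5 rises to a double bond and C1-C5 drops to a single bond. Walk round the ring with your finger: C1, H3, C3, C2, C9, C5, six reacting atoms. And what comes out? You get `C=C(C)C` and `C=[C:9]=[CH:5][CH2:1]O`, the second an allene that keeps its hydroxyl group on C1.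

Now, what did the forecaster make of this? The forecaster reasoned that an allene in place of a conjugated diene should make the step cost energy. It reasoned that the barrier should lie at the upper end for fragmentations of this kind. The forecaster concluded that the transition state would be late and would look like the products. The forecaster pictured C2-C9 as well stretched at that point, and it pictured C3-H3 as stretched but still engaged.

Let us turn to the calculation, and you need its convention for energies: the level is ωB97M-V/def2-TZVP//B3LYP-D3(BJ)/def2-SVP in the gas phase and the energies are given in electronic energy, unless something else is named; a barrier is counted from the minimum at the reactant end of the path. How far apart do the two ends of the path lie? The calculation arrives at a reaction energy of 37.5 kcal/mol in electronic energy between the minima at the two ends of the path at ωB97M-V/def2-TZVP//B3LYP-D3(BJ)/def2-SVP in the gas phase. And how high is the pass between them? The climb comes out as a barrier of 79.1 kcal/mol in electronic energy above the minimum at the reactant end of the path at ωB97M-V/def2-TZVP//B3LYP-D3(BJ)/def2-SVP in the gas phase. The blind forecast of 47.0 kcal/mol for the barrier in electronic energy above the minimum at the reactant end of the path at ωB97M-V/def2-TZVP//B3LYP-D3(BJ)/def2-SVP in the gas phase was 32.1 kcal/mol too low.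

Now the geometry, beginning with the carbon-carbon bond that breaks. The optimised reactant has C2-C9 at 1.54 Å at the reactant end of the path, and the saddle point has C2-C9 at 2.40 Å at the transition state. The forecast of 2.15 Å for C2-C9 was 0.25 Å too short.

What about the hydrogen on its way out? On this bond the path runs from C3-H3 at 1.10 Å at the reactant end of the path to C3-H3 at 1.40 Å at the transition state. The forecast of 1.38 Å for C3-H3 was 0.02 Å too short, which counts as a hit.

And where H3 lands? The receiving side of the transfer runs from C1-H3 at 1.35 Å to C1-H3 at 1.10 Å at the product end of the path. Set the two sides of the transfer next to each other at the saddle point: C3-H3 at the transition state, 1.40 Å, is longer than C1-H3, 1.35 Å.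

Next come charges and bond orders, and here is what those words mean: charges are IAO charges and bond orders are Wiberg bond orders in the IAO basis, at B3LYP-D3(BJ)/def2-SVP. What does the moving hydrogen carry? The calculation has 0.13 e on H3 at the reactant end of the path and 0.15 e on H3 at the transition state. On the receiving carbon you find 0.09 e on C1 at the reactant end of the path and 0.03 e on C1 at the transition state. C9 has 0.03 e on C9 at the reactant end of the path and -0.05 e on C9 at the transition state.

Now look at the bonds themselves. The three that form or break stand at a C1-H3 bond order of 0.47, a C3-H3 bond order of 0.43 and a C2-C9 bond order of 0.30. The bond order of C2-C9 at the transition state, 0.30, is smaller than that of C3-H3, 0.43. The three that only change their order show a C2-C3 bond order of 1.43 at the transition state, a C9-C5 bond order of 1.56 and a C1-C5 bond order of 1.25.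

How far has each bond come? C1-H3 has made 50% of its change in bond order, and C3-H3 has made 55% of its change in bond order. At the transition state, C3-H3 and C1-H3 are about equally far along. C2-C9 has made 69% of its change in bond order at the transition state. The three forming and breaking bonds have made 58% of their change in bond order on average. Along the path the bonds change in one stage.

So what is the look of the saddle point? The blind forecast that the transition state would be late does not hold: the transition state is central.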